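`C=CC[N+:3](=[CH2:2])[O-:7].O=C(C(F)(F)F)[CH:5]=[CH2:6]>>C=CC[N:3]1[CH2:2][C@@H:5](C(=O)C(F)(F)F)[CH2:6][O:7]1`

`C1CC1[N+:3](=[CH2:2])[O-:7].O=C(C(F)(F)F)[CH:5]=[CH2:6]>>O=C(C(F)(F)F)[C@H:5]1[CH2:2][N:3](C2CC2)[O:7][CH2:6]1`

Read from left to right, both reactions drawn here are of one class: each is a 1,3-dipolar cycloaddition of a nitrone to an alkene.

Single change between the two structures: the group on N3, allyl in the allyl member and cyclopropyl in the cyclopropyl member. Everything else in the drawings is shared, except the hand drawn at C5 in the products, which is arbitrary: each reaction gives both enantiomers. Each nitrone has C2 as its methylene end, N3 with the formal positive charge and O7 with the formal negative one. The alkene partner is the same molecule in both reactions: a C5-C6 double bond, trifluoroacetyl on C5, and C6 as the bare methylene end. Two bonds form, C2-C5 and O7-C6, and no bond breaks. C2-N3 drops to a single bond, and C5-C6 drops to a single bond. The changed group sits directly on N3, the atom whose double bond to C2 is lost, and one atom away from C2 and O7, where the new bonds form. Its own bonds are the same on both sides of each arrow. Each product is a neutral five-membered ring running N3, C2, C5, C6, O7 and back to N3, with trifluoroacetyl on C5. The allyl member's product has allyl on N3, its double bond still in place; the cyclopropyl member's product has the three-membered ring on N3.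

For either member a barrier is the height above the separated molecules; at 1.0 kcal/mol or less a gap counts as too close to call; the numbers compared are electronic energies in the gas phase; each structure is the one optimised at B3LYP-D3(BJ)/def2-SVP, whatever the level of its energy. The members are compared by their exo transition states, and the endo ones are left out. At M06-2X/def2-TZVP the calculation gives 2.0 kcal/mol for the allyl member and 5.4 kcal/mol for the cyclopropyl member; between the two lies a gap of 3.4 kcal/mol, the allyl member being the lower. The allyl member's barrier stands at 2.2 kcal/mol and the cyclopropyl member's at 5.4 kcal/mol at ωB97M-V/def2-TZVP; the gap is 3.2 kcal/mol, and the lower barrier is the allyl member's. Set against M06-2X/def2-TZVP, ωB97M-V/def2-TZVP moves the allyl member's barrier by +0.2 kcal/mol and the cyclopropyl member's by 0.0 kcal/mol; the gap between the two, counted as the cyclopropyl member's barrier less the allyl member's, changes from +3.4 kcal/mol to +3.2 kcal/mol, by 0.2 kcal/mol. Over 268 counted pairs, made of 330 reactions of this class, 0.7 kcal/mol is the median size of a barrier's move and 0.2 kcal/mol that of a gap's; eight of ten gaps move by 0.5 kcal/mol or less; 170 of the pairs have a gap that is called at M06-2X/def2-TZVP: at ωB97M-V/def2-TZVP the order is kept in 159 of these, turned round in none and too close to call in 11; the count holds this pair too. For a further pair of this class, the estimate of the gap at ωB97M-V/def2-TZVP is the gap at M06-2X/def2-TZVP, to within 0.5 kcal/mol in eight cases of ten; the barriers themselves move at least twice as far: 0.7 kcal/mol in the median against 0.2 kcal/mol; the 0.5 kcal/mol comes from the spread of the gaps' moves and holds nothing of the error of either level. Worked on this pair: a move of 0.2 kcal/mol, within the 0.5 kcal/mol that eight of ten keep; and the order stands: the lower barrier is the allyl member's at M06-2X/def2-TZVP and at ωB97M-V/def2-TZVP.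

How often such an estimate holds was counted on some computed cases of the class; for further cases it may hold less often.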